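`CC(=O)Oc1cccc([C:6]#[N+:3][S-:9])c1.[CH:2]#[CH:1]`

I start with the drawing. An aryl ring sits directly on C6. That ring carries an acetoxy group meta to C6. N3 stands next to C6, and S9 ends the chain. The partner is acetylene, with just hydrogen on C1 and C2. Here is the reaction: `CC(=O)Oc1cccc([C:6]#[N+:3][S-:9])c1.[CH:2]#[CH:1]>>CC(=O)Oc1cccc(-[c:6]2[n:3][s:9][cH:1][cH:2]2)c1`. The new bonds are C6-C2 and S9-C1. The product carries a five-membered ring. The step drawn here, read from left to right, is a 1,3-dipolar cycloaddition of a nitrile sulfide to an alkyne.

From the structures one would expect the sulfur end to bond readily. Its large orbitals should overlap at long range, and that should keep the barrier down. The forecaster reasoned that acetylene offered no substituent to polarize it, so the bending of the two triple bonds and the frontier orbital match would govern the step. The forecaster expected the aryl group to add some cost as C6 bent away from linear. The acetoxy group should neither speed nor slow the step. The forecaster concluded that the barrier would be that of an easy thermal step. The forecaster thought the new carbon-carbon bond and the new ring would outweigh the weak sulfur-carbon bond. The loss of an unstable dipole should add to that release of energy.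

How high is the barrier? I fix the convention now. Barriers are counted from the separated molecules; unless something else is named they are given in electronic energy, in the gas phase, at ωB97M-V/def2-TZVP//B3LYP-D3(BJ)/def2-SVP. The calculation finds a 9.2 kcal/mol barrier in electronic energy above the separated molecules at ωB97M-V/def2-TZVP//B3LYP-D3(BJ)/def2-SVP in the gas phase. The blind forecast of 13.0 kcal/mol for the barrier in electronic energy above the separated molecules at ωB97M-V/def2-TZVP//B3LYP-D3(BJ)/def2-SVP in the gas phase lies 3.8 kcal/mol over the calculated value.

Now I change the kind of energy and keep everything else. I step to a 10.0 kcal/mol barrier in electronic energy with zero-point energy above the separated molecules at ωB97M-V/def2-TZVP//B3LYP-D3(BJ)/def2-SVP in the gas phase. The enthalpy of activation is the heat content of the saddle point minus that of the separated molecules, with vibrational and thermal motion included. Here I have a 9.3 kcal/mol barrier in enthalpy above the separated molecules at ωB97M-V/def2-TZVP//B3LYP-D3(BJ)/def2-SVP in the gas phase. Then I take a 20.3 kcal/mol barrier in free energy (harmonic, 1 atm) above the separated molecules at ωB97M-V/def2-TZVP//B3LYP-D3(BJ)/def2-SVP in the gas phase. Treating the low modes differently, I reach a 20.5 kcal/mol barrier in free energy (low modes after Grimme, 1 atm) above the separated molecules at ωB97M-V/def2-TZVP//B3LYP-D3(BJ)/def2-SVP in the gas phase. I switch the standard state and read an 18.4 kcal/mol barrier in free energy (harmonic, 1 M) above the separated molecules at ωB97M-V/def2-TZVP//B3LYP-D3(BJ)/def2-SVP in the gas phase. With both changes in place, I land on an 18.6 kcal/mol barrier in free energy (low modes after Grimme, 1 M) above the separated molecules at ωB97M-V/def2-TZVP//B3LYP-D3(BJ)/def2-SVP in the gas phase.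

Next I hold the geometries still and swap the level. Keeping the structures of the saddle point and of the minima on both sides as B3LYP-D3(BJ)/def2-SVP gave them, the barrier in electronic energy above the separated molecules in the gas phase is 5.3 kcal/mol at B3LYP-D3(BJ)/def2-SVP, 10.2 kcal/mol at M06-2X/6-311+G(d,p), 8.9 kcal/mol at M06-2X/6-31G(d), 8.8 kcal/mol at ωB97X-D/def2-SVP and 9.2 kcal/mol at ωB97M-V/def2-TZVP. I check each shift in turn. Going from B3LYP-D3(BJ)/def2-SVP to M06-2X/6-311+G(d,p)//B3LYP-D3(BJ)/def2-SVP, in electronic energy in the gas phase, raises the barrier, counted from the separated molecules, by 4.9 kcal/mol. Then, going from B3LYP-D3(BJ)/def2-SVP to M06-2X/6-31G(d)//B3LYP-D3(BJ)/def2-SVP, in electronic energy in the gas phase, raises the barrier, counted from the separated molecules, by 3.6 kcal/mol. Likewise, going from B3LYP-D3(BJ)/def2-SVP to ωB97X-D/def2-SVP//B3LYP-D3(BJ)/def2-SVP, in electronic energy in the gas phase, raises the barrier, counted from the separated molecules, by 3.5 kcal/mol.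

Solvent comes last. Going from the gas phase to a conductor-like polarizable continuum model of acetonitrile at B3LYP-D3(BJ)/def2-SVP, in electronic energy, raises the barrier, counted from the separated molecules, by 3.0 kcal/mol, while going from the gas phase to the SMD (solvation model based on density) continuum model of acetonitrile at B3LYP-D3(BJ)/def2-SVP, in electronic energy, raises the barrier, counted from the separated molecules, by 2.8 kcal/mol. In the last pair, going from the gas phase to a conductor-like polarizable continuum model of toluene at B3LYP-D3(BJ)/def2-SVP, in electronic energy, raises the barrier, counted from the separated molecules, by 1.6 kcal/mol, while going from the gas phase to the SMD (solvation model based on density) continuum model of toluene at B3LYP-D3(BJ)/def2-SVP, in electronic energy, raises the barrier, counted from the separated molecules, by 1.8 kcal/mol.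

Where does the step lead? The path ends with a reaction energy in electronic energy between the minima at the two ends of the path at ωB97M-V/def2-TZVP//B3LYP-D3(BJ)/def2-SVP in the gas phase that comes to -81.4 kcal/mol. I also note a reaction energy in electronic energy between the minima at the two ends of the path at B3LYP-D3(BJ)/def2-SVP in the gas phase that comes to -74.7 kcal/mol. The calculation adds a reaction energy in electronic energy between the separate, relaxed molecules of the two sides at ωB97M-V/def2-TZVP//B3LYP-D3(BJ)/def2-SVP in the gas phase that comes to -88.4 kcal/mol. The blind forecast of -68.0 kcal/mol for the reaction energy in electronic energy between the separate, relaxed molecules of the two sides at ωB97M-V/def2-TZVP//B3LYP-D3(BJ)/def2-SVP in the gas phase lies 20.4 kcal/mol over the calculated value.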